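Start with the bonds, as drawn in `C[C@@H:9]1[C:3](=[O:6])[CH2:7][CH:5]=[C:4]1c1ccc(Cl)cc1>>C/[CH:9]=[C:4](/c1ccc(Cl)cc1)[CH:5]=[CH2:7].[C-:3]#[O+:6]`. Two bonds have to break: C9-C3 and C7-C3, the two ring bonds on either side of the carbonyl carbon. Nothing forms between atoms that were apart; the rest of the change happens among atoms already joined. C9-C4 rises to a double bond, C5-C7 rises to a double bond, and C4-C5 drops to a single bond. C3-O6 goes from the double bond of the ketone to the triple bond of carbon monoxide. The methyl group stays on C9 and the chlorophenyl group stays on C4. The ketone starts as a five-membered ring, and the product side has an open chain and a small gas molecule.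

The step drawn here, read from left to right, is a cheletropic loss of carbon monoxide from a cyclic ketone to a diene.

A chemist handed a single figure for this step needs to ask some plain things about it. How high is the barrier? From which point is it counted? How far does the figure move when the same structures go to another level of theory? And where does the step end up in energy?

The terms of the count come now: energies are given in electronic energy at ωB97M-V/def2-TZVP//B3LYP-D3(BJ)/def2-SVP in the gas phase, unless something else is named, and a barrier is counted from the reactant at its lowest located minimum. For the saddle point of this step, the calculation arrives at a barrier of 59.5 kcal/mol in electronic energy above the reactant at its lowest located minimum at ωB97M-V/def2-TZVP//B3LYP-D3(BJ)/def2-SVP in the gas phase.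

Now the starting point. One molecule goes in, and the count begins at that molecule. The path of the step also has a minimum at its reactant end, and that minimum is a starting point of its own. The saddle point then carries a barrier of 59.5 kcal/mol in electronic energy above the minimum at the reactant end of the path at ωB97M-V/def2-TZVP//B3LYP-D3(BJ)/def2-SVP in the gas phase.

Next, the level of theory. The structures stay as they are, and only the method behind the energy changes. On the geometries optimised at B3LYP-D3(BJ)/def2-SVP, the saddle point's and those of the minima on both sides, the barrier in electronic energy above the reactant at its lowest located minimum in the gas phase comes to 57.0 kcal/mol at B3LYP-D3(BJ)/def2-SVP, 57.2 kcal/mol at M06-2X/6-311+G(d,p), 59.1 kcal/mol at M06-2X/6-31G(d), 64.0 kcal/mol at PBE0-D3(BJ)/def2-SVP and 59.5 kcal/mol at ωB97M-V/def2-TZVP.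

Each of these can also be held against the level that produced the geometries. To begin with, set against B3LYP-D3(BJ)/def2-SVP, M06-2X/6-311+G(d,p)//B3LYP-D3(BJ)/def2-SVP moves the barrier, counted from the reactant at its lowest located minimum, by 0.3 kcal/mol, which counts as about the same, both in electronic energy in the gas phase. Next, set against B3LYP-D3(BJ)/def2-SVP, M06-2X/6-31G(d)//B3LYP-D3(BJ)/def2-SVP raises the barrier, counted from the reactant at its lowest located minimum, by 2.1 kcal/mol, both in electronic energy in the gas phase. Finally, set against B3LYP-D3(BJ)/def2-SVP, PBE0-D3(BJ)/def2-SVP//B3LYP-D3(BJ)/def2-SVP raises the barrier, counted from the reactant at its lowest located minimum, by 7.1 kcal/mol, both in electronic energy in the gas phase.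

What remains is where the step ends: the diene `C=C/C(=C\C)c1ccc(Cl)cc1` and carbon monoxide `[C-]#[O+]`. The step has a reaction energy in electronic energy between the minima at the two ends of the path at ωB97M-V/def2-TZVP//B3LYP-D3(BJ)/def2-SVP in the gas phase that comes to 25.1 kcal/mol. It also has a reaction energy in electronic energy between the minima at the two ends of the path at B3LYP-D3(BJ)/def2-SVP in the gas phase that comes to 29.3 kcal/mol.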